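In `C/[N:6]=[CH:7]/[CH:8]=[C:5](/c1ccc(Cl)cc1)[O:9][C:2](C)=O>>C[N:6](/[CH:7]=[CH:8]\[C:5](c1ccc(Cl)cc1)=[O:9])[C:2](C)=O`, a methyl group sits on N6 and an acetyl group on O9, at the two ends of a five-atom chain. As drawn, from left to right, this step is a 1,5-shift of an acyl group from oxygen to nitrogen.

The reactant is an open chain: N6 is joined to C7 by a double bond, C7 to C8 by a single bond, C8 to C5 by a double bond, and C5 to O9 by a single bond. C7 and C8 each bear one hydrogen, and C5 bears the para-chlorophenyl group beside O9. O9 is an ester oxygen, linking C5 to C2, the carbonyl carbon of the acetyl group, and C2 bears a methyl group and a doubly bonded oxygen. The product is an amide at N6 and an aryl ketone at C5, with C7 and C8 between them. N6 there bears three carbons: the methyl carbon, C7 and C2. C2 passes from O9 to N6: N6-C2 forms and O9-C2 breaks. Along the chain, N6-C7 drops to a single bond, C7-C8 rises to a double bond, C8-C5 drops to a single bond, and C5-O9 rises to a double bond. O9 ends as the carbonyl oxygen of the ketone at C5.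

Nothing was optimised in a solvent model: the gas-phase geometries are kept, and the energy in such a model is computed on them as they are; one level serves throughout, B3LYP-D3(BJ)/def2-SVP, and the energies are electronic; as its zero a barrier has the reactant at its lowest located minimum. For this step the calculation gives a barrier of 7.2 kcal/mol in the gas phase and of 6.6 kcal/mol in a conductor-like polarizable continuum model of acetonitrile, and the shift is -0.6 kcal/mol. Among the steps counted for the class, 155 in all, the shift of the barrier has -1.8 kcal/mol as its median and -2.9 kcal/mol to -0.5 kcal/mol as the span of eight in ten; this step belongs to those counted and lies within that span. Where a further step of this class comes in, to get the barrier in the conductor-like model of acetonitrile, take 1.8 kcal/mol off the one in the gas phase; the margin that goes with the estimate is 1.3 kcal/mol, the farthest that the span runs from its median; that margin is on the change of medium alone; with 1.3 kcal/mol of margin on 1.8 kcal/mol, eight cases of ten share the sign of the shift, while its size runs from -2.9 kcal/mol to -0.5 kcal/mol. Carried out on this step, the rule gives 7.2 kcal/mol less 1.8 kcal/mol, that is 5.4 kcal/mol; the barrier computed in the conductor-like model of acetonitrile is 6.6 kcal/mol; the gap, 1.2 kcal/mol, lies inside the margin; had nothing been taken off, only 0.6 kcal/mol would lie between the two: this step is served better without the rule.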